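`[CH:7]#[N+:8][O-:5].C/[CH:1]=[N:2]/C>>C[C@@H:1]1[O:5][N:8]=[CH:7][N:2]1C`

`Br[C:7]#[N+:8][O-:5].C/[CH:1]=[N:2]/C>>C[C@@H:1]1[O:5][N:8]=[C:7](Br)[N:2]1C`

As drawn, from left to right, either reaction is a 1,3-dipolar cycloaddition of a nitrile oxide to an imine.

The single change between the two structures stands on C7: the hydrogen member carries a hydrogen atom there, the bromo member a bromine atom. In each nitrile oxide, C7 is triply bonded to N8, which bears a formal positive charge and is bonded to O5, which bears a formal negative charge. The imine partner is the same in both members: N2 is doubly bonded to C1, and each of these two atoms carries a methyl group. In both members, C7-N2 forms and O5-C1 forms, and no bond breaks. C7-N8 drops to a double bond and N2-C1 drops to a single bond. The changed group therefore sits on an atom that gains a bond. Each product is a five-membered ring of C1, O5, N8, C7 and N2, and it keeps both methyl groups and the group on C7.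

One set of geometries, from B3LYP-D3(BJ)/def2-SVP, serves both levels; the zero of both barriers is the separated molecules; every barrier below is an electronic energy in the gas phase; two barriers that lie 1.0 kcal/mol or less apart count as too close to call. At B3LYP-D3(BJ)/def2-SVP one finds a barrier of 9.1 kcal/mol for the hydrogen member and of 4.6 kcal/mol for the bromo member: the two lie 4.5 kcal/mol apart, and the bromo member has the lower barrier. For the hydrogen member the barrier at B3LYP-D3(BJ)/def2-TZVP is 11.1 kcal/mol, for the bromo member it is 6.4 kcal/mol: the bromo member has the lower one, by 4.7 kcal/mol. The change from B3LYP-D3(BJ)/def2-SVP to B3LYP-D3(BJ)/def2-TZVP moves the hydrogen member's barrier by +2.0 kcal/mol and the bromo member's by +1.8 kcal/mol: the gap (the bromo member's barrier less the hydrogen member's) goes from -4.5 kcal/mol to -4.7 kcal/mol and so moves by 0.2 kcal/mol. Taking the counted pairs of the class together, 70 pairs of 61 reactions, the same change of level moves a barrier by 3.1 kcal/mol in the median and a pair's gap by 0.6 kcal/mol, sizes without sign; eight of ten gaps move by 1.1 kcal/mol or less; counted over the 59 pairs whose gap is called at B3LYP-D3(BJ)/def2-SVP: the same order at B3LYP-D3(BJ)/def2-TZVP in 51, the other order in none, too close to call in 8; this pair is among those counted. When a further pair of the class is taken up, the gap at B3LYP-D3(BJ)/def2-SVP carries over to B3LYP-D3(BJ)/def2-TZVP as it is, within 1.1 kcal/mol in eight cases of ten; against a gap's 0.6 kcal/mol, a barrier's own median move is 3.1 kcal/mol: twice as much or more; the 1.1 kcal/mol comes from the spread of the gaps' moves and holds nothing of the error of either level. This pair's gap moves by 0.2 kcal/mol, within the 1.1 kcal/mol that eight of ten keep; and the order stands: the lower barrier is the bromo member's at B3LYP-D3(BJ)/def2-SVP and at B3LYP-D3(BJ)/def2-TZVP.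

How often such an estimate holds was counted on some computed cases of the class; for further cases it may hold less often.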